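A: In `CC(C)(C)O[C:7]1=[C:3](Cl)[CH2:5][S:6](=O)(=O)[CH2:8]1`, C7 carries the tert-butoxy group through its oxygen and C3 carries the chlorine. Those two carbons share the ring double bond.

B: And what stands next to them?

A: C5 is a methylene carbon bonded to C3, and C8 is a methylene carbon bonded to C7. Both are bonded to S6, which bears two oxygens.

B: What does the other side of the arrow look like?

A: The full reaction is `CC(C)(C)O[C:7]1=[C:3](Cl)[CH2:5][S:6](=O)(=O)[CH2:8]1>>CC(C)(C)O[C:7]([C:3](Cl)=[CH2:5])=[CH2:8].O=[S:6]=O`. C5-S6 and C8-S6 break. C5-C3 rises to a double bond, C7-C8 rises to a double bond, and C3-C7 drops to a single bond. The step drawn here, read from left to right, is a cheletropic loss of sulfur dioxide from a 3-sulfolene to a diene.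

B: From the structures alone, what would set the height of the climb?

A: The forecaster reasoned that two strong carbon-sulfur bonds would stretch at once, with conjugation in the forming diene only partly developed at the transition state. The forecaster expected the tert-butoxy group and the chlorine to lower the barrier only slightly. It reasoned that they would stabilize a somewhat zwitterionic transition state.

B: And the energy of the whole step?

A: The forecaster reasoned that two carbon-sulfur bonds would be traded for a conjugated diene and a very stable sulfur dioxide. It expected a positive electronic reaction energy, enlarged by a twist in the diene.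

B: Then let us have the calculation.

A: Unless something else is named, an energy here is an electronic energy at ωB97M-V/def2-TZVP on geometries from B3LYP-D3(BJ)/def2-SVP in the gas phase, and a barrier is counted from the reactant at its lowest located minimum. For the saddle point the calculation has a barrier in electronic energy above the reactant at its lowest located minimum at ωB97M-V/def2-TZVP//B3LYP-D3(BJ)/def2-SVP in the gas phase that comes to 35.0 kcal/mol. The blind forecast of 31.0 kcal/mol for the barrier in electronic energy above the reactant at its lowest located minimum at ωB97M-V/def2-TZVP//B3LYP-D3(BJ)/def2-SVP in the gas phase came out 4.0 kcal/mol too low.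

B: That is the bare electronic energy. What stands beside it?

A: The ladder begins with a barrier in electronic energy with zero-point energy above the reactant at its lowest located minimum at ωB97M-V/def2-TZVP//B3LYP-D3(BJ)/def2-SVP in the gas phase that comes to 33.0 kcal/mol. Next comes a barrier in enthalpy above the reactant at its lowest located minimum at ωB97M-V/def2-TZVP//B3LYP-D3(BJ)/def2-SVP in the gas phase that comes to 33.3 kcal/mol.

B: And the free energy of activation?

A: It is the gap between the saddle point and the reactant that enters the rate of the step. The next rung is a barrier in free energy (harmonic, 1 atm) above the reactant at its lowest located minimum at ωB97M-V/def2-TZVP//B3LYP-D3(BJ)/def2-SVP in the gas phase that comes to 32.1 kcal/mol. Its companion is a barrier in free energy (low modes after Grimme, 1 atm) above the reactant at its lowest located minimum at ωB97M-V/def2-TZVP//B3LYP-D3(BJ)/def2-SVP in the gas phase that comes to 32.4 kcal/mol. The standard state enters through a barrier in free energy (harmonic, 1 M) above the reactant at its lowest located minimum at ωB97M-V/def2-TZVP//B3LYP-D3(BJ)/def2-SVP in the gas phase that comes to 32.1 kcal/mol and a barrier in free energy (low modes after Grimme, 1 M) above the reactant at its lowest located minimum at ωB97M-V/def2-TZVP//B3LYP-D3(BJ)/def2-SVP in the gas phase that comes to 32.4 kcal/mol.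

B: Now keep the structures and change the method.

A: Keeping the structures of the saddle point and of the minima on both sides as B3LYP-D3(BJ)/def2-SVP gave them, the barrier in electronic energy above the reactant at its lowest located minimum in the gas phase is 21.2 kcal/mol at B3LYP-D3(BJ)/def2-SVP, 22.4 kcal/mol at B3LYP/6-31G(d), 33.1 kcal/mol at M06-2X/def2-TZVP, 34.5 kcal/mol at ωB97X-D/def2-TZVP and 35.0 kcal/mol at ωB97M-V/def2-TZVP.

B: And the shifts, one by one?

A: In electronic energy in the gas phase, the change from B3LYP-D3(BJ)/def2-SVP to B3LYP/6-31G(d)//B3LYP-D3(BJ)/def2-SVP raises the barrier, counted from the reactant at its lowest located minimum, by 1.2 kcal/mol. In electronic energy in the gas phase, the change from B3LYP-D3(BJ)/def2-SVP to M06-2X/def2-TZVP//B3LYP-D3(BJ)/def2-SVP raises the barrier, counted from the reactant at its lowest located minimum, by 11.9 kcal/mol. In electronic energy in the gas phase, the change from B3LYP-D3(BJ)/def2-SVP to ωB97X-D/def2-TZVP//B3LYP-D3(BJ)/def2-SVP raises the barrier, counted from the reactant at its lowest located minimum, by 13.3 kcal/mol.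

B: Where does the step lead?

A: The path ends with a reaction energy of 13.0 kcal/mol in electronic energy between the minima at the two ends of the path at ωB97M-V/def2-TZVP//B3LYP-D3(BJ)/def2-SVP in the gas phase. Its minima also show a reaction energy of 0.1 kcal/mol in electronic energy between the minima at the two ends of the path at B3LYP-D3(BJ)/def2-SVP in the gas phase. The step also carries a reaction energy of 16.4 kcal/mol in electronic energy between the separate, relaxed molecules of the two sides at ωB97M-V/def2-TZVP//B3LYP-D3(BJ)/def2-SVP in the gas phase. The blind forecast of 6.0 kcal/mol for the reaction energy in electronic energy between the separate, relaxed molecules of the two sides at ωB97M-V/def2-TZVP//B3LYP-D3(BJ)/def2-SVP in the gas phase came out 10.4 kcal/mol too low.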